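The question is how high the barrier of the step below stands at several levels of theory on the same geometries, and how far the barrier at every other level lies from the one at the level where those geometries were optimised.

The step as drawn is `CC[N:5]=[N+:7]=[N-:3].CC/[CH:1]=[CH:8]/C>>CC[N:5]1[N:7]=[N:3][C@@H:8](C)[C@@H:1]1CC`. On the azide, N5 carries the ethyl group, N7 is the central nitrogen with the formal positive charge, and N3 is the terminal nitrogen with the formal negative charge and no substituent. On the alkene, each carbon of the double bond bears one hydrogen and one alkyl group: an ethyl group on C1 and a methyl group on C8. Two bonds form, N5-C1 and N3-C8. C1-C8 drops to a single bond, and N5-N7 drops to a single bond. The drawn product is a five-membered ring of N5, N7, N3, C8 and C1 with no formal charges, and it keeps both ethyl groups and the methyl group.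

As drawn, from left to right, this step is a 1,3-dipolar cycloaddition of an azide to an alkene.

The saddle point and the minima on both sides were optimised at B3LYP-D3(BJ)/def2-SVP in gas phase, and every other level here is a single point on those geometries. At the saddle point the reacting atoms form a ring of five atoms. Three questions are open. How high is the barrier at each level? What reaction energy does each level assign? How far does each single point lie from the level of the geometry?

To answer, read every energy as electronic energy at B3LYP-D3(BJ)/def2-SVP in the gas phase unless the sentence names something else, and every barrier as measured from the separated molecules. The calculation starts from a 14.4 kcal/mol barrier at B3LYP-D3(BJ)/def2-SVP in the gas phase, in electronic energy, above the separated molecules. The first single point brings an 18.7 kcal/mol barrier at B3LYP-D3(BJ)/def2-TZVP//B3LYP-D3(BJ)/def2-SVP in the gas phase, in electronic energy, above the separated molecules. The next two single points differ from each other in basis set alone. One of them brings an 18.1 kcal/mol barrier at M06-2X/6-31G(d)//B3LYP-D3(BJ)/def2-SVP in the gas phase, in electronic energy, above the separated molecules. The other brings a 19.8 kcal/mol barrier at M06-2X/6-311+G(d,p)//B3LYP-D3(BJ)/def2-SVP in the gas phase, in electronic energy, above the separated molecules. The remaining single point comes to a 19.6 kcal/mol barrier at ωB97X-D/6-311+G(d,p)//B3LYP-D3(BJ)/def2-SVP in the gas phase, in electronic energy, above the separated molecules.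

Now the reaction energies, in the same order of levels. For the passage from the two reactants to the ring, the calculation assigns a reaction energy of -29.4 kcal/mol at B3LYP-D3(BJ)/def2-SVP in the gas phase, in electronic energy, between the separate, relaxed molecules of the two sides. The first single point assigns a reaction energy of -22.5 kcal/mol at B3LYP-D3(BJ)/def2-TZVP//B3LYP-D3(BJ)/def2-SVP in the gas phase, in electronic energy, between the separate, relaxed molecules of the two sides. The pair that differs in basis set gives a reaction energy of -36.5 kcal/mol at M06-2X/6-31G(d)//B3LYP-D3(BJ)/def2-SVP in the gas phase, in electronic energy, between the separate, relaxed molecules of the two sides. Its second member gives a reaction energy of -33.0 kcal/mol at M06-2X/6-311+G(d,p)//B3LYP-D3(BJ)/def2-SVP in the gas phase, in electronic energy, between the separate, relaxed molecules of the two sides. The remaining single point assigns a reaction energy of -33.7 kcal/mol at ωB97X-D/6-311+G(d,p)//B3LYP-D3(BJ)/def2-SVP in the gas phase, in electronic energy, between the separate, relaxed molecules of the two sides.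

That leaves the distance of each barrier from the level of the geometry. Taking the first single point, set against B3LYP-D3(BJ)/def2-SVP, B3LYP-D3(BJ)/def2-TZVP//B3LYP-D3(BJ)/def2-SVP raises the barrier, counted from the separated molecules, by 4.3 kcal/mol, both in electronic energy in the gas phase. For the next one, set against B3LYP-D3(BJ)/def2-SVP, M06-2X/6-31G(d)//B3LYP-D3(BJ)/def2-SVP raises the barrier, counted from the separated molecules, by 3.7 kcal/mol, both in electronic energy in the gas phase. For its partner in the pair, set against B3LYP-D3(BJ)/def2-SVP, M06-2X/6-311+G(d,p)//B3LYP-D3(BJ)/def2-SVP raises the barrier, counted from the separated molecules, by 5.4 kcal/mol, both in electronic energy in the gas phase. Finally, set against B3LYP-D3(BJ)/def2-SVP, ωB97X-D/6-311+G(d,p)//B3LYP-D3(BJ)/def2-SVP raises the barrier, counted from the separated molecules, by 5.2 kcal/mol, both in electronic energy in the gas phase.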